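`C[O:1][CH2:8][C:4]1(C)C[CH2:7]1`

A: The reactant holds a three-membered ring. C4 sits in that ring and carries a methyl group and C8, a methylene bonded to O1 of a methoxy group. C7 is a ring methylene bonded to C4. The step is `C[O:1][CH2:8][C:4]1(C)C[CH2:7]1>>C[O:1][C:4]1(C)C[CH2:7][CH2:8]1`.

B: Which bonds change?

A: C8-C7 and O1-C4 form, and C4-C7 and O1-C8 break. The product holds a four-membered ring, and O1 stands on C4 beside the methyl group.

B: What would one expect from these structures?

A: The forecaster reasoned that O1-C8 would stretch and leave positive charge on C8. C4-C7 should donate into that charge and slide over to C8, which would leave the charge on C4 beside the methyl group. The departing oxygen should reattach there. The forecaster judged the loss of oxygen from a primary carbon to be costly, and it expected a barrier above those of ordinary pericyclic rearrangements. C7 should bridge C4 and C8, and the forecaster reasoned that C8-C7 would change before C4-C7. Trading one small ring for another should leave the reaction close to neutral, and that should put the transition state centrally between the two ends. The forecaster concluded that oxygen-carbon cleavage would lead and the skeleton would reorganise afterward, and that the path would run in two stages.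

B: Now the calculation. On what footing do its numbers stand?

A: For all that comes, the level is B3LYP-D3(BJ)/def2-SVP in the gas phase and the energies are given in electronic energy, unless something else is named; a barrier is counted from the minimum at the reactant end of the path. The bond orders are of Wiberg's kind, in the IAO basis.

B: Take C8 and the two bonds O1-C8 and C8-C7 near the start of the stretch.

A: Around C8, 3% into the stretch of the path in which the bonds change, the electronic energy at B3LYP-D3(BJ)/def2-SVP in the gas phase stands at 35.2 kcal/mol above the minimum at the reactant end of the path; C8-C7 is 2.48 Å long (bond order 0.02), O1-C4 is 2.32 Å long (0.02), C4-C7 is 1.62 Å long (0.88), O1-C8 is 1.73 Å long (0.82).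

B: Where does the transition state lie?

A: The transition state lies at 49% of the stretch of the path in which the bonds change. The blind forecast that the transition state would be central holds: judged by how far the bond changes have come at the transition state, 51% on average (under 40% early, over 60% late), the transition state is central; the per cent of the stretch says where it lies on the way, which is another measure.

B: How high is it?

A: The climb comes out as a barrier of 93.6 kcal/mol in electronic energy above the minimum at the reactant end of the path at ωB97M-V/def2-TZVP//B3LYP-D3(BJ)/def2-SVP in the gas phase. For the path we are following, the figure is a barrier of 89.0 kcal/mol in electronic energy above the minimum at the reactant end of the path at B3LYP-D3(BJ)/def2-SVP in the gas phase. The blind forecast of 52.0 kcal/mol for the barrier in electronic energy above the minimum at the reactant end of the path at B3LYP-D3(BJ)/def2-SVP in the gas phase lies 37.0 kcal/mol under the calculated value.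

B: Do the bonds change together or one after the other?

A: Along the path O1-C8 changes before O1-C4. O1-C8 is half changed at 35% of the stretch of the path in which the bonds change, and O1-C4 is half changed at 63% of that stretch.

B: And the sequence around C7?

A: The blind forecast that C8-C7 would change before C4-C7 along the path has the numbers leaning against it: the bond orders near the transition state put C4-C7 ahead, though the lead is not wide enough on every measure for a firm call. As for the shape of the path, the forecast that the path would run in two stages does not hold: along the path the bonds change in one stage.

B: Now take C4, with O1-C4 and C4-C7.

A: At C4, 51% into the stretch of the path in which the bonds change, the electronic energy at B3LYP-D3(BJ)/def2-SVP in the gas phase stands at 88.9 kcal/mol above the minimum at the reactant end of the path; C8-C7 is 2.24 Å long (bond order 0.42), O1-C4 is 2.05 Å long (0.29), C4-C7 is 1.98 Å long (0.30), O1-C8 is 2.14 Å long (0.26). The point at 51% of that stretch is not the path's end: its energy stands 92.6 kcal/mol above the minimum at the product end of the path. Overall there is a reaction energy of -3.7 kcal/mol in electronic energy between the minima at the two ends of the path at B3LYP-D3(BJ)/def2-SVP in the gas phase.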